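I begin with the drawing: `C(N1[C@@H]2CN(C(Oc3c(OC)cc4c(c(ncn4)Nc4ccc(Cl)c(Cl)c4F)c3)=O)[C@H](C1)C2)(=O)[C:6](=[CH2:8])F.C[C:5](C)C>>Fc1c(Nc2ncnc3c2cc(OC(N2[C@H]4C[C@H](N(C(=O)[C:6](F)[CH2:8][C:5](C)(C)C)C4)C2)=O)c(OC)c3)ccc(Cl)c1Cl`. I read the reacting atoms one at a time. C8 is a methylene carbon with two hydrogens. C6 is its partner in the double bond. C6 carries one fluorine and a carbonyl group, and that carbonyl group is joined to a ring nitrogen. C5 is the radical centre of the tert-butyl radical and carries three methyl groups. The rest of the substrate lies beyond the carbonyl group, and the drawing leaves it unchanged.

In kind, the step is an attack of a carbon radical at the methylene end of an alkene that bears a carbonyl group.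

Now I list the changes. One bond forms: C8-C5. No bond breaks as drawn. C8-C6 turns into a single bond. In the product C6 is the radical centre, and it keeps its fluorine and its carbonyl group.

That leaves me with open questions. How far apart are C8 and C5 at the saddle point? How much has C8-C6 changed there? What is the barrier? Where does the step finish?

I take the new bond and its neighbour together: the calculation yields C8-C5 measuring 2.34 Å at the saddle point, next to C8-C6 at 1.34 Å at the transition state. I set the alkene beside that: C8-C6 at 1.32 Å at the reactant end of the path. The other side of the step has C8-C5 measuring 1.55 Å in the path's last minimum and C8-C6 at 1.47 Å at the end of the path.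

Now the energies, with one note: barriers count from the partners' complex, in gas-phase free energy (298 K, 1 atm, Grimme's treatment of low modes). Both geometries and energies are those of the neural network potential OrbMol v2. For this step I get a barrier that comes to 4.3 kcal/mol. The step finishes with a reaction energy of -23.4 kcal/mol between the minima at either end. The barrier starts from a single arrangement and conformer of the partners, and a lower one may exist. The potential approximates ωB97M-V in def2-TZVPD.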